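Which bonds change in the step `CC(C)[C@:2](C)([CH3:3])[Se@@:4](C)=[O:8]>>CC(C)[C:2](C)=[CH2:3].C[Se:4][OH:8]`, and what barrier does it have?

The step drawn here, read from left to right, is a selenoxide syn elimination.

C2 carries a methyl group, an isopropyl group, the methyl carbon C3 and the selenium atom Se4. Se4 in turn bears a methyl group and the oxygen O8, drawn doubly bonded to it. H3 is one of the hydrogens on C3. Two molecules result: the alkene `[CH2:3]=[C:2](C)C(C)C`, whose methylene end is C3, and `C[Se:4][OH:8]`, in which selenium is bonded to its methyl group and to a hydroxyl oxygen. H3 passes from C3 to O8: the H3-O8 bond forms and the C3-H3 bond breaks. The C2-Se4 bond breaks as well. C3-C2 rises to a double bond, and the bond from selenium to oxygen is drawn single in the product.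

All barriers rest on electronic energies from B3LYP-D3(BJ)/def2-SVP; nothing was optimised in a solvent model: the gas-phase geometries are kept, and the energy in such a model is computed on them as they are; the zero of every barrier is the reactant at its lowest located minimum. The barrier of this step is 16.4 kcal/mol in the gas phase, 18.7 kcal/mol in a conductor-like polarizable continuum model of acetonitrile: a change of +2.3 kcal/mol. With 134 steps of this class counted, the shifts centre on a median of +2.1 kcal/mol, with eight of ten inside +0.8 kcal/mol to +3.0 kcal/mol; this step is one of the counted; it lies within that span. Should a further step of the class come up, its barrier in the gas phase plus 2.1 kcal/mol stands for the one in the conductor-like model of acetonitrile, the margin being 1.3 kcal/mol, the span's greatest distance from the median; the margin speaks of the shift alone and leaves open whether the continuum model is right; more than half of the median shift is margin here (1.3 kcal/mol of 2.1 kcal/mol): the direction carries to a further step, the size much less so. With this step's own numbers the rule reads 16.4 kcal/mol plus 2.1 kcal/mol, or 18.5 kcal/mol; the barrier computed in the conductor-like model of acetonitrile is 18.7 kcal/mol; the two lie 0.2 kcal/mol apart, inside the margin; without the 2.1 kcal/mol of the rule the gap is 2.3 kcal/mol. This step's gas-phase barrier is better taken from ωB97M-V/def2-TZVP, which on the same geometries gives 24.4 kcal/mol.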